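`C/[N:3]=[N+:4](\C)[N-:7]C(=O)C(F)(F)F.C/[CH:8]=[CH:1]/C`

Let us start with what stands on the board. N3 carries a methyl group, and so does its neighbour N4, which bears the formal positive charge. N7 bears the formal negative charge and a carbonyl group with a trifluoromethyl group on it. In the other molecule, C8 and C1 are joined by a double bond, and each carries one methyl group and one hydrogen.

Here is the reaction as drawn: `C/[N:3]=[N+:4](\C)[N-:7]C(=O)C(F)(F)F.C/[CH:8]=[CH:1]/C>>C[N:3]1[N:4](C)[N:7](C(=O)C(F)(F)F)[C@@H:1](C)[C@@H:8]1C`. The step drawn here, read from left to right, is a 1,3-dipolar cycloaddition of an azimine to an alkene.

Two bonds form, N3-C8 and N7-C1, and a five-membered ring closes. N3-N4 drops to a single bond, and C8-C1 drops to a single bond. The methyl groups and the carbonyl group stay where they are, on atoms of the new ring.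

We take the saddle point and the minima on both sides as optimised at B3LYP-D3(BJ)/def2-SVP. Every other level we look at today is a single point on those structures. Two things are open. How high is the barrier, and how much energy does the step release? And how far do those two numbers differ from level to level?

We need a convention on the board: energies are given in electronic energy at B3LYP-D3(BJ)/def2-SVP in the gas phase, unless something else is named, and a barrier is counted from the separated molecules. For the saddle point we have a barrier in electronic energy above the separated molecules at B3LYP-D3(BJ)/def2-SVP in the gas phase that comes to 5.7 kcal/mol. The step as a whole comes with a reaction energy of -38.2 kcal/mol in electronic energy between the separate, relaxed molecules of the two sides at B3LYP-D3(BJ)/def2-SVP in the gas phase.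

Now we stay on the same basis set and change the functional. The saddle point now carries a barrier in electronic energy above the separated molecules at PBE0-D3(BJ)/def2-SVP//B3LYP-D3(BJ)/def2-SVP in the gas phase that comes to 5.2 kcal/mol. Beside it stands a reaction energy of -45.9 kcal/mol in electronic energy between the separate, relaxed molecules of the two sides at PBE0-D3(BJ)/def2-SVP//B3LYP-D3(BJ)/def2-SVP in the gas phase. Set against B3LYP-D3(BJ)/def2-SVP, PBE0-D3(BJ)/def2-SVP//B3LYP-D3(BJ)/def2-SVP moves the barrier, counted from the separated molecules, by 0.5 kcal/mol, which counts as about the same, both in electronic energy in the gas phase.

We change the functional once again, still on that basis set. What do we find for the same saddle point? The calculation gives a barrier in electronic energy above the separated molecules at ωB97X-D/def2-SVP//B3LYP-D3(BJ)/def2-SVP in the gas phase that comes to 9.2 kcal/mol. For the whole step we write down a reaction energy of -46.8 kcal/mol in electronic energy between the separate, relaxed molecules of the two sides at ωB97X-D/def2-SVP//B3LYP-D3(BJ)/def2-SVP in the gas phase. Set against B3LYP-D3(BJ)/def2-SVP, ωB97X-D/def2-SVP//B3LYP-D3(BJ)/def2-SVP raises the barrier, counted from the separated molecules, by 3.5 kcal/mol, both in electronic energy in the gas phase.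

One change remains: we keep that functional and change the basis set. On the unchanged structures, the saddle point comes with a barrier in electronic energy above the separated molecules at ωB97X-D/6-311+G(d,p)//B3LYP-D3(BJ)/def2-SVP in the gas phase that comes to 12.4 kcal/mol. The step as a whole shows a reaction energy of -39.8 kcal/mol in electronic energy between the separate, relaxed molecules of the two sides at ωB97X-D/6-311+G(d,p)//B3LYP-D3(BJ)/def2-SVP in the gas phase. Set against B3LYP-D3(BJ)/def2-SVP, ωB97X-D/6-311+G(d,p)//B3LYP-D3(BJ)/def2-SVP raises the barrier, counted from the separated molecules, by 6.7 kcal/mol, both in electronic energy in the gas phase.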